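Take nothing on trust. Start at the reactant end of the path, with every bond still as drawn on the left: `C/[C:4](=[CH:9]/[CH-:1][N+:2](c1c(F)c(F)c(F)c(F)c1F)=[CH2:6])[CH3:8]>>C[C:4](/[CH:9]=[CH:1]\[N:2](c1c(F)c(F)c(F)c(F)c1F)[CH3:6])=[CH2:8]`. Check the drawing atom by atom. On the left, N2 bears a positive formal charge, a ring with five fluorine atoms, and a double bond to the methylene carbon C6. Its third neighbour, C1, bears the negative formal charge. C1 is joined to C9, C9 is double-bonded to C4, and C4 carries two methyl groups, one of which is C8, the carbon that holds H8. On the right, the formal charges are gone: N2 has three single bonds, to the ring, to C1 and to C6. C6 now carries three hydrogens, the former H8 among them, and C8 carries two.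

As drawn, from left to right, this step is a [1,6] shift of hydrogen from a methyl group, cis to the dipole on the far carbon of the vinyl group, to the methylene end of a vinyl azomethine ylide, giving an N-methyl-1-aminodiene.

Count the chain for yourself: from C8 the atoms run through C4, C9, C1 and N2 to C6, six atoms in all. So H8-C8 breaks and H8-C6 forms. C8-C4 rises to a double bond, C9-C1 rises to a double bond, C4-C9 drops to a single bond and N2-C6 drops to a single bond. The second methyl group on C4 and the fluorinated ring keep their bonds as drawn.

Energies and bond orders come next, and their terms need fixing. Throughout, unless the sentence names something else, read every energy as electronic energy at B3LYP-D3(BJ)/def2-SVP in the gas phase and every barrier as measured from the minimum at the reactant end of the path. By bond order is meant the Wiberg bond order in the IAO basis.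

Where does the transition state lie? The transition state is reached at 40% of the stretch of the path in which the bonds change. Where do H8, C6 and C8 stand at that place? Once 40% of the stretch of the path in which the bonds change lies behind, the electronic energy at B3LYP-D3(BJ)/def2-SVP in the gas phase has come to 2.2 kcal/mol above the minimum at the reactant end of the path; H8-C6 measures 1.58 Å (bond order 0.30), H8-C8 measures 1.24 Å (0.63). How high is the climb? The calculation finds a barrier of 2.2 kcal/mol at B3LYP-D3(BJ)/def2-SVP in the gas phase, in electronic energy, above the minimum at the reactant end of the path. Beside it stands a barrier of 5.2 kcal/mol at ωB97M-V/def2-TZVP//B3LYP-D3(BJ)/def2-SVP in the gas phase, in electronic energy, above the minimum at the reactant end of the path. How much of the bond change has been made by that stage? The two forming and breaking bonds have made 29% of their change in bond order at the transition state, on average: by that measure (under 40% early, over 60% late) it is early; where it lies on the way, in per cent of the stretch, is another measure. The path runs in one stage.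

The atoms to keep watching are still H8, C6 and C8. Which carbon holds H8 further along the path, C6 or C8? Once 98% of the stretch of the path in which the bonds change lies behind, the electronic energy at B3LYP-D3(BJ)/def2-SVP in the gas phase has come to 20.3 kcal/mol below the minimum at the reactant end of the path; H8-C6 measures 1.10 Å (bond order 0.89), H8-C8 measures 1.95 Å (0.05).

Yet the path goes on beyond the point at 98% of that stretch: the energy there is still 7.8 kcal/mol above the minimum at the product end of the path. The step has a -28.1 kcal/mol reaction energy at B3LYP-D3(BJ)/def2-SVP in the gas phase, in electronic energy, between the minima at the two ends of the path.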